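The cyclobutyl member is drawn as `C1CC([CH2:4]/[CH:5]=[CH:3]\[CH:6]=[CH:2]/[CH:11]=[CH2:1])C1>>C1CC(/[CH:4]=[CH:5]/[CH:3]=[CH:6]\[CH:2]=[CH:11]/[CH3:1])C1`, and the carbamoyl member as `NC(=O)[CH2:4]/[CH:5]=[CH:3]\[CH:6]=[CH:2]/[CH:11]=[CH2:1]>>NC(=O)/[CH:4]=[CH:5]/[CH:3]=[CH:6]\[CH:2]=[CH:11]/[CH3:1]`. One class holds both reactions shown: taken from left to right as drawn, either one is a [1,7]-sigmatropic hydrogen shift.

Both reactions share one open chain of seven carbon atoms, in the sequence C4, C5, C3, C6, C2, C11, C1, and the hydrogen H4. On the left-hand side, C4 is a saturated carbon bearing H4, a second hydrogen and the group that varies, and C1 is a methylene end. On the right-hand side, the former H4 is bonded to C1, now a methyl end, and C4 bears one hydrogen and the group. The bond changes are identical in the two members: H4-C1 forms and H4-C4 breaks; C4-C5, C3-C6 and C2-C11, single on the left-hand side, each rises to a double bond; C5-C3, C6-C2 and C11-C1, double on the left-hand side, each drops to a single bond. The one group changed is the substituent on C4. In the cyclobutyl member it is a saturated ring of four carbon atoms, attached through one ring carbon. In the carbamoyl member it is a carbonyl carbon bearing oxygen and an amino group. On both sides of each reaction this group stands directly on C4, an atom whose bonds change: on the left-hand side it shares that carbon with H4, on the right-hand side with the double bond C4-C5.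

One definition serves both members: right-hand side less left-hand side, taken between the reactant and the product, each at its lowest located minimum; the same structures, those optimised at B3LYP-D3(BJ)/def2-SVP, are used at both levels; only the level changes; the reaction energies stay electronic and in the gas phase; lower means further towards the negative; at 1.0 kcal/mol or less apart, two reaction energies are too close to call. The reaction energies at B3LYP/def2-SVP are -4.7 kcal/mol (the cyclobutyl member) and -6.4 kcal/mol (the carbamoyl member): a difference of 1.7 kcal/mol, and the carbamoyl member lies lower. At B3LYP-D3(BJ)/def2-SVP the reaction energy of the cyclobutyl member is -3.4 kcal/mol and that of the carbamoyl member -5.1 kcal/mol: a difference of 1.7 kcal/mol, and the carbamoyl member lies lower. Run the carbamoyl member's reaction forwards and the cyclobutyl member's backwards, on paper: the energy of that exchange is the carbamoyl member's reaction energy less the cyclobutyl member's. The shifts from B3LYP/def2-SVP to B3LYP-D3(BJ)/def2-SVP are +1.3 kcal/mol (the cyclobutyl member) and +1.3 kcal/mol (the carbamoyl member); the difference is -1.7 kcal/mol both times: unchanged to the tenth. In this class, where 164 pairs of 66 reactions are counted, a reaction energy shifts by 1.1 kcal/mol in the median, a difference by 0.3 kcal/mol (sizes only); eight in ten differences change by 0.7 kcal/mol at most; a lower member is named at B3LYP/def2-SVP in 92 pairs; at B3LYP-D3(BJ)/def2-SVP that member stays lower in 82, gives way in none, and the call is too close in 10; this pair is part of that count. Looking ahead to the next pair of this class, the difference at B3LYP/def2-SVP is kept as the estimate at B3LYP-D3(BJ)/def2-SVP, with 0.7 kcal/mol either way covering eight cases out of ten; of the 92 ranked pairs the ranking survives in 82; single reaction energies are shifted at least twice as much, 1.1 kcal/mol against 0.3 kcal/mol in the median; what is measured is the change of level, not the error of either level. The rule holds exactly here: the difference is the same to the tenth at both settings; and the carbamoyl member keeps the lower reaction energy from B3LYP/def2-SVP to B3LYP-D3(BJ)/def2-SVP.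

How often such an estimate holds was counted on some computed cases of the class; for further cases it may hold less often.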